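How high is the barrier of this step, and what does that number mean?

Let us start with the drawing: `FC(F)(F)c1cccc([N:5]=[N+:3]=[N-:7])c1.COC(=O)C[C:8]#[CH:2]>>COC(=O)C[c:8]1[n:7][n:3][n:5](-c2cccc(C(F)(F)F)c2)[cH:2]1`. N5 carries an aryl ring, and that ring bears a trifluoromethyl group meta to N5. N3 stands in the middle of the azide and N7 at its free end. C2 carries only hydrogen. C8 carries a methylene group that leads on to a methyl ester. N5-C2 forms and N7-C8 forms. The product holds a five-membered ring with three nitrogens.

The step drawn here, read from left to right, is a 1,3-dipolar cycloaddition of an azide to an alkyne.

The forecaster reasoned that the methylene would keep the ester out of conjugation with the triple bond. The forecaster judged the alkyne to be essentially unactivated. The forecaster thought the meta trifluoromethyl group would give the azide only a small help. The forecaster expected this uncatalysed step to be slow. The forecaster expected the step to be exothermic because two weak pi bonds would be traded for two new sigma bonds and a new ring.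

Now for the barrier itself. Unless something else is named, barriers are counted from the separated molecules and given in electronic energy, in the gas phase, at ωB97M-V/def2-TZVP//B3LYP-D3(BJ)/def2-SVP. The calculation finds a 20.0 kcal/mol barrier above the separated molecules, in electronic energy at ωB97M-V/def2-TZVP//B3LYP-D3(BJ)/def2-SVP in the gas phase. The blind forecast of 25.0 kcal/mol for the barrier in electronic energy above the separated molecules at ωB97M-V/def2-TZVP//B3LYP-D3(BJ)/def2-SVP in the gas phase proved 5.0 kcal/mol too high.

The same saddle point can be quoted in other kinds of energy. The first correction brings in zero-point energy, with a 20.6 kcal/mol barrier above the separated molecules, in electronic energy with zero-point energy at ωB97M-V/def2-TZVP//B3LYP-D3(BJ)/def2-SVP in the gas phase. Enthalpy comes next, with a 20.4 kcal/mol barrier above the separated molecules, in enthalpy at ωB97M-V/def2-TZVP//B3LYP-D3(BJ)/def2-SVP in the gas phase. Then the step shows a 32.1 kcal/mol barrier above the separated molecules, in free energy (harmonic, 1 atm) at ωB97M-V/def2-TZVP//B3LYP-D3(BJ)/def2-SVP in the gas phase. Treating the low modes after Grimme brings us to a 34.1 kcal/mol barrier above the separated molecules, in free energy (low modes after Grimme, 1 atm) at ωB97M-V/def2-TZVP//B3LYP-D3(BJ)/def2-SVP in the gas phase.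

The standard state of a free energy for dissolved molecules is the reference concentration at which each species is counted, here a unit molar concentration and not a unit pressure. In that state the harmonic treatment shows a 30.2 kcal/mol barrier above the separated molecules, in free energy (harmonic, 1 M) at ωB97M-V/def2-TZVP//B3LYP-D3(BJ)/def2-SVP in the gas phase. The low-mode treatment in the same state shows a 32.2 kcal/mol barrier above the separated molecules, in free energy (low modes after Grimme, 1 M) at ωB97M-V/def2-TZVP//B3LYP-D3(BJ)/def2-SVP in the gas phase.

So far every count began at the separated molecules. The minimum at the reactant end of the path is a starting point of its own. From that minimum the step has a 27.3 kcal/mol barrier above the complex of the two partners, in electronic energy at ωB97M-V/def2-TZVP//B3LYP-D3(BJ)/def2-SVP in the gas phase. The same zero also carries a 26.5 kcal/mol barrier above the complex of the two partners, in free energy (harmonic, 1 M) at ωB97M-V/def2-TZVP//B3LYP-D3(BJ)/def2-SVP in the gas phase.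

One more comparison of the two zeros remains. Counted from the complex of the two partners the barrier in electronic energy at B3LYP-D3(BJ)/def2-SVP in the gas phase is 10.5 kcal/mol higher than counted from the separated molecules. Keep basis-set superposition in mind: with a double-zeta basis, partners that sit close use each other's basis functions, so the complex and the saddle point both come out a few kcal/mol too low relative to the separated molecules.

Last comes the place where the step leads. The path carries a -61.6 kcal/mol reaction energy between the minima at the two ends of the path, in electronic energy at B3LYP-D3(BJ)/def2-SVP in the gas phase. The step has a -65.0 kcal/mol reaction energy between the minima at the two ends of the path, in electronic energy at ωB97M-V/def2-TZVP//B3LYP-D3(BJ)/def2-SVP in the gas phase. The step shows a -74.6 kcal/mol reaction energy between the separate, relaxed molecules of the two sides, in electronic energy at ωB97M-V/def2-TZVP//B3LYP-D3(BJ)/def2-SVP in the gas phase. The blind forecast of -60.0 kcal/mol for the reaction energy in electronic energy between the separate, relaxed molecules of the two sides at ωB97M-V/def2-TZVP//B3LYP-D3(BJ)/def2-SVP in the gas phase proved 14.6 kcal/mol too high.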